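How far does the barrier of this step depend on the calculation behind it, and what should I allow for on the next one of its kind?

Let's begin by reading the groups off the drawing: `COC(=O)[C@:9]12[CH:8]=[CH:10][C@H:1]([CH2:5][CH2:4]1)[C:2](C#N)=[C:11]2C#N>>COC(=O)[c:9]1[cH:8][cH:10][cH:1][c:2](C#N)[c:11]1C#N.[CH2:5]=[CH2:4]`. As drawn, from left to right, this step is a retro-Diels-Alder loss of an alkene from a bicyclooctadiene to an arene.

In the reactant, `COC(=O)[C@:9]12[CH:8]=[CH:10][C@H:1]([CH2:5][CH2:4]1)[C:2](C#N)=[C:11]2C#N`, C9 is a bridgehead carbon that carries the methyl ester group, and C1, the other bridgehead, carries one hydrogen. C11, next to C9, and C2, next to C1, each carry a cyano group, and these two atoms are joined by the double bond C2-C11. The second double bond, C8-C10, bears only hydrogens; C8 stands next to C9 and C10 next to C1. The third bridge holds two methylene groups, C4 on C9 and C5 on C1.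

Now the changes. Two bonds break, C9-C4 and C1-C5, both of them single bonds from a bridgehead into the methylene bridge. C9 and C1 each go from four bonded neighbours to three. The bridge leaves as ethene, `[CH2:5]=[CH2:4]`, in which C5-C4 rises to a double bond. Around the six-membered ring that remains, C9-C8, C9-C11, C10-C1 and C1-C2, all drawn single in the reactant, gain double-bond character, while C8-C10 and C2-C11, drawn double, give up double-bond character. What is new in the other product, `COC(=O)[c:9]1[cH:8][cH:10][cH:1][c:2](C#N)[c:11]1C#N`, is its benzene ring: C9 bears the ester group, C11 and C2 bear their cyano groups, and C8, C10 and C1 bear one hydrogen each.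

Barriers from the reactant at its lowest located minimum, in electronic energy, in the gas phase, on geometries optimised at B3LYP-D3(BJ)/def2-SVP. This step's barrier reads 28.6 kcal/mol at B3LYP-D3(BJ)/def2-SVP and 35.6 kcal/mol at ωB97M-V/def2-TZVP, a move by +7.0 kcal/mol. The class's own record, 112 steps computed alike: a median move of +6.6 kcal/mol, eight of ten from +5.8 kcal/mol to +7.9 kcal/mol: this step lies inside that span. For a next step of this class computed alike: add the class's median to the barrier at B3LYP-D3(BJ)/def2-SVP and allow for 1.3 kcal/mol: in eight of ten or more of these steps the sum lay that near the barrier at ωB97M-V/def2-TZVP. For this step too the sum came within the allowance: 35.2 kcal/mol, 0.4 kcal/mol from its barrier at ωB97M-V/def2-TZVP; with nothing added the two barriers lie 7.0 kcal/mol apart; this step is itself among the 112 steps counted.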